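`N[N:2]=[CH2:8].N[CH:1]=[O:5]`

N2-C1 and C8-O5 have to be made, and C1-O5 and C8-N2 each drop to a single bond, in `N[N:2]=[CH2:8].N[CH:1]=[O:5]>>N[N:2]1[CH:1](N)[O:5][CH2:8]1`: what barrier does this step carry, and where does it stand among its like?

The steps classed with this one are steps that start from two molecules, taken from a public data set and computed anew; they share one pattern of bonds with it: a carbon-nitrogen bond forms, a carbon-oxygen bond forms, a carbon-nitrogen double bond becomes a single bond and a carbon-oxygen double bond becomes a single bond. The sorting looks at the changing bonds and at which of them share an atom, at nothing beyond in the molecules; the members hold up to 9 non-hydrogen atoms.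

One molecule, `[CH2:8]=[N:2]N`, is the hydrazone of formaldehyde: C8 is a methylene end with two hydrogens, double-bonded to N2, and N2 carries an amino group. The other, `N[CH:1]=[O:5]`, is formamide: C1 bears one hydrogen and an amino group and is double-bonded to O5. The new bond N2-C1 joins the hydrazone nitrogen that carries the amino group to the formamide carbon, and the new bond C8-O5 joins the methylene end to the formamide oxygen. At the saddle point N2, C1, O5 and C8 form a ring of four atoms. New in the product `N[CH:1]1[O:5][CH2:8][N:2]1N` is a saturated four-membered ring of two carbons, one nitrogen and one oxygen: N2 now bears its amino group and two ring carbons, C1 one hydrogen and an amino group, C8 two hydrogens, and O5 two ring carbons.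

Gas phase, electronic energies, barriers from the separated molecules; the geometries come from B3LYP-D3(BJ)/def2-SVP. From M06-2X/def2-TZVP to ωB97M-V/def2-TZVP this step's barrier goes from 53.1 kcal/mol to 52.1 kcal/mol: by -1.0 kcal/mol. Of its class 88 steps are computed alike: for them that move has a median of -1.5 kcal/mol, and eight of ten lie between -2.3 kcal/mol and -0.9 kcal/mol: this step lies inside that span. The barrier at M06-2X/def2-TZVP with the class's median added came within 0.8 kcal/mol of the barrier at ωB97M-V/def2-TZVP in eight of ten or more of these steps: allow for as much on a next step of the class. With nothing added this step's barriers at M06-2X/def2-TZVP and at ωB97M-V/def2-TZVP lie 1.0 kcal/mol apart; adding the median gives 51.6 kcal/mol and leaves 0.5 kcal/mol: within the allowance. This step is itself among the 88 steps counted.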